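Here is the problem as we set it on the board. The reaction is `N[CH:5]([CH:4]=O)[CH2:9][CH2:7]O>>N[CH:5]=[CH2:9].O=[CH:4][CH2:7]O`: one chain molecule gives two smaller ones. How high is the barrier, and what is the reaction energy? The convention for the answer: unless something else is named, an energy here is an electronic energy at B3LYP-D3/TZVP in the gas phase, and a barrier is counted from the reactant as the data set optimised it on its own. Bond orders and charges are ours, at B3LYP-D3(BJ)/def2-SVP on the geometries of the RGD1 data set; the energies are that set's own, at B3LYP-D3/TZVP; the set assigned the saddle point to this reaction with a trained classifier, and it reports no path followed from it at a DFT level.

We begin with what is drawn. In the reactant, C5 carries the amino group and the formyl carbon C4, and it is bonded to the methylene C9. C9 is bonded to C7, the methylene that carries the hydroxyl group. In the products, C5 and C9 sit in the aminoalkene, while C4 and C7 sit in the hydroxy aldehyde. So we read off the changes. C5-C4 breaks. C7-C9 breaks. C7-C4 forms. C5-C9 rises to a double bond. The four reacting carbons make a ring of four atoms at the saddle point, and the formyl carbon is handed from one end of the chain fragment to the other.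

What would one say from the structures alone? The forecaster reasoned that a shift of a carbon group in a four-membered arrangement should be orbitally disfavoured and should carry a very high barrier. It reasoned that the amino group on C5, the hydroxyl group on C7 and the aldehyde on C4 would each stabilise the character building up at their carbons. The forecaster concluded that this help should bring the barrier down from the value of an unsubstituted case. It also expected a stretched, somewhat dissociative arrangement with both partial bonds at C7 long, and it expected the new bond to be slightly the longer of the two.

Now the barrier itself. For this step the calculation gives an 86.8 kcal/mol barrier in electronic energy at B3LYP-D3/TZVP in the gas phase (above the reactant as the data set optimised it on its own). On the height of the barrier: the blind forecast of 58.0 kcal/mol for the barrier in electronic energy at B3LYP-D3/TZVP in the gas phase (above the reactant as the data set optimised it on its own) lies 28.8 kcal/mol under the calculated value.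

Next we ask how the four-membered ring looks at the saddle point. The calculated geometry has C7-C4 at 2.06 Å and C5-C4 at 1.73 Å and C7-C9 at 2.31 Å at the transition state. On the new bond: the forecast of 2.15 Å for C7-C4 is 0.09 Å longer than the calculated value and counts as a hit. On the bond between the two methylene carbons: the forecast of 2.10 Å for C7-C9 is 0.21 Å shorter than the calculated value. The guess that the new bond would be the longer of the two partial bonds at C7 did not hold: it is the shorter.

How far has each bond changed in that one picture? A word on terms: by bond order is meant the Wiberg bond order in the IAO basis, by charge the IAO charge, at B3LYP-D3(BJ)/def2-SVP on the data set's geometries. On the two bonds that break: C7-C9 has made 74% of its change in bond order at the transition state, and C5-C4 has made 37% of its change in bond order. On the bond that forms: C7-C4 has made 42% of its change in bond order. At the formyl carbon we set its old partner beside its new one: at the transition state, C7-C4 and C5-C4 are about equally far along. The fourth side of the ring shows a bond order of 1.15 for C5-C9 at the transition state. As a measure over the whole set of changes the calculation gives a synchronicity of 0.77 at the transition state, and this is a central transition state.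

Where does the charge sit on the ring? The calculation finds C4 with a charge of 0.18 e at the transition state and C9 with a charge of -0.19 e.

What remains is the balance between the two sides. One carbon-carbon single bond is made and two are given up, with a new double bond drawn in the aminoalkene. The calculation gives a 17.6 kcal/mol reaction energy in electronic energy at B3LYP-D3/TZVP in the gas phase (between the molecules of the two sides, each as the data set optimised it on its own). For the way back, from the aminoalkene and the hydroxy aldehyde, it gives a reverse barrier of 69.2 kcal/mol in electronic energy at B3LYP-D3/TZVP in the gas phase (above the separate products, each as the data set optimised it on its own).

Answer: a barrier of 86.8 kcal/mol in electronic energy at B3LYP-D3/TZVP in the gas phase (above the reactant as the data set optimised it on its own); a reaction energy of 17.6 kcal/mol in electronic energy at B3LYP-D3/TZVP in the gas phase (between the molecules of the two sides, each as the data set optimised it on its own).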